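`C=C[N:2]=[N+:7]=[N-:4].C[C:1]#[C:8]c1ccccn1>>C=C[n:2]1[n:7][n:4][c:8](-c2ccccn2)[c:1]1C`

`CC[N:2]=[N+:7]=[N-:4].C[C:1]#[C:8]c1ccccn1>>CC[n:2]1[n:7][n:4][c:8](-c2ccccn2)[c:1]1C`

Read from left to right, both reactions drawn here are of one class: each is a 1,3-dipolar cycloaddition of an azide to an alkyne.

Both the vinyl member and the ethyl member use one and the same alkyne: a pyridine ring that bears a propynyl chain on the carbon next to its ring nitrogen. Within the triple bond, C1 carries the methyl group and C8 carries the pyridine ring. The partner in each case is an organic azide, a chain of three nitrogen atoms in which N2 carries the carbon group, N7 is the central atom with a formal positive charge, and N4 is the terminal atom with a formal negative charge. In both reactions two bonds form, N2-C1 and N4-C8, and no bond breaks as drawn. C1-C8, drawn triple in the alkyne, stays as a bond of the new five-membered ring, and so do N2-N7 and N7-N4, drawn double in the azide. The one group that differs sits on N2, an atom that forms one of the new bonds: the vinyl member has a vinyl group there, with its carbon-carbon double bond, and the ethyl member has a saturated ethyl group. The vinyl member gives a triazole with the vinyl group on N2, the methyl group on C1 and the pyridine ring on C8; the ethyl member gives the corresponding triazole with the ethyl group on N2.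

The energies at both levels rest on the geometries optimised at B3LYP-D3(BJ)/def2-SVP; either member's barrier starts from the separated molecules; a gap is called only where it is larger than 1.0 kcal/mol; all barriers here are electronic energies in the gas phase. For the vinyl member the barrier at M06-2X/def2-TZVP is 24.5 kcal/mol, for the ethyl member it is 23.4 kcal/mol: the ethyl member has the lower barrier, by 1.1 kcal/mol. At ωB97M-V/def2-TZVP the calculation gives 21.5 kcal/mol for the vinyl member and 20.5 kcal/mol for the ethyl member: the two lie 1.0 kcal/mol apart, too close to call. With the change of level the vinyl member's barrier moves by -3.0 kcal/mol and the ethyl member's by -2.9 kcal/mol; with its sign, as the ethyl member's barrier less the vinyl member's, the gap reads -1.1 kcal/mol and then -1.0 kcal/mol: a move of 0.1 kcal/mol. For the 420 pairs counted in this class, which 327 reactions make up, the sizes of the moves have these medians: 2.6 kcal/mol for a barrier, 0.1 kcal/mol for a gap; for eight of ten gaps the move is 0.3 kcal/mol or less; 229 of the pairs have a gap that is called at M06-2X/def2-TZVP: at ωB97M-V/def2-TZVP the order is kept in 217 of these, turned round in none and too close to call in 12; this pair is one of those counted. For a further pair of this class, the gap at M06-2X/def2-TZVP stands for the gap at ωB97M-V/def2-TZVP, give or take 0.3 kcal/mol in eight cases of ten; the barriers themselves move at least twice as far: 2.6 kcal/mol in the median against 0.1 kcal/mol; the 0.3 kcal/mol comes from the spread of the gaps' moves and says nothing of the error of either level. This pair's gap moves by 0.1 kcal/mol, within the allowance of 0.3 kcal/mol; and the order that is called at M06-2X/def2-TZVP cannot be called at ωB97M-V/def2-TZVP.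

How often such an estimate holds was counted on some computed cases of the class; for further cases it may hold less often.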